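`C=[C:9]1[O:8][C:6](=O)[C@@:1]1(C)COC(C)=O`

A methyl group and an acetoxymethyl group sit on C1 of the reactant, a carbonyl oxygen sits on its neighbour C6, and an exocyclic methylene sits on C9. O8 links C6 to C9. The step as drawn is `C=[C:9]1[O:8][C:6](=O)[C@@:1]1(C)COC(C)=O>>C=[C:9]=[O:8].CC(=O)OC[C:1](C)=[C:6]=O`. The ring of the reactant has four atoms. Two ring bonds break, C1-C9 and C6-O8. C9 leaves with O8 in the parent ketene, and C1 stays with C6 in the second ketene, which keeps the methyl and acetoxymethyl groups.

The step drawn here, read from left to right, is a [2+2] cycloreversion of a 4-alkylidene beta-lactone to two ketenes.

The forecaster argued that the step would cleave two bonds with no new bond in compensation, and that this would keep the barrier high. It reasoned that O8 would find support in the exocyclic methylene as C6-O8 stretched, and that C6 would take on acylium-like character fed by C1-C6. The forecaster judged this polar distortion to be cheaper than stretching the nonpolar C1-C9. It thought that the quaternary C1 would give C1-C9 no support until the cumulene at C1-C6 had developed. The forecaster expected C6-O8 to run ahead and C1-C9 to lengthen mainly past the saddle. That sequence should give a single transition state on one continuous path, with no intermediate. It reasoned that C1-C9 would stay largely intact at the saddle while C6-O8 would be mostly gone, and it concluded that the transition state would be late.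

Turning to the path itself, energies are given in electronic energy at B3LYP-D3(BJ)/def2-SVP in the gas phase, unless something else is named, and a barrier is counted from the minimum at the reactant end of the path. Charges are IAO charges and bond orders are Wiberg bond orders in the IAO basis.

Where does the transition state lie? The transition state lies at 58% of the stretch of the path in which the bonds change. The blind forecast that the transition state would be late does not hold: judged by how far the bond changes have come at the transition state, 60% on average (under 40% early, over 60% late), the transition state is central; the per cent of the stretch says where it lies on the way, which is another measure.

The bonds to watch at the saddle point are C1-C9 and C6-O8. 58% into the stretch of the path in which the bonds change, the electronic energy at B3LYP-D3(BJ)/def2-SVP in the gas phase stands at 44.1 kcal/mol above the minimum at the reactant end of the path; C1-C9 is 1.68 Å long (bond order 0.68), C6-O8 is 2.47 Å long (0.10).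

How high is this saddle point? The climb comes out as a barrier in electronic energy above the minimum at the reactant end of the path at ωB97M-V/def2-TZVP//B3LYP-D3(BJ)/def2-SVP in the gas phase that comes to 44.7 kcal/mol, and beside it stands a barrier in electronic energy above the minimum at the reactant end of the path at B3LYP-D3(BJ)/def2-SVP in the gas phase that comes to 44.1 kcal/mol. The blind forecast of 43.0 kcal/mol for the barrier in electronic energy above the minimum at the reactant end of the path at B3LYP-D3(BJ)/def2-SVP in the gas phase came out 1.1 kcal/mol too low, which counts as a hit.

Do C6-O8 and C1-C9 change together or one after the other? The blind forecast that C6-O8 would change before C1-C9 along the path holds: along the path C6-O8 changes before C1-C9. In the calculation, C6-O8 is half changed at 30% of the stretch of the path in which the bonds change, and C1-C9 is half changed at 69% of that stretch. As to the shape of the path, the blind forecast that the path would run in one stage holds: the path runs in one stage.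

Next, C1-C9 and C6-O8 come up again. 98% into the stretch of the path in which the bonds change, the electronic energy at B3LYP-D3(BJ)/def2-SVP in the gas phase stands at 32.6 kcal/mol above the minimum at the reactant end of the path; C1-C9 is 2.44 Å long (bond order 0.10), C6-O8 is 2.85 Å long (0.02).

The point at 98% of that stretch is not the path's end: its energy stands 8.3 kcal/mol above the minimum at the product end of the path. The calculation gives a reaction energy of 24.3 kcal/mol in electronic energy between the minima at the two ends of the path at B3LYP-D3(BJ)/def2-SVP in the gas phase.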